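In `[H]/N=[CH:9]\[NH:3]CO.C=[CH2:4]>>OC[NH2:3].[H]/N=[CH:9]\[CH:4]=C`, the nitrogen N3 of the formamidine carries one hydrogen and a hydroxymethyl group, and the neighbouring carbon C9, bearing one hydrogen, stands between N3 and an imine nitrogen to which it is double-bonded; that nitrogen bears a hydrogen too. The steps classed with this one are steps that start from two molecules, taken from a public data set and computed anew; they share one pattern of bonds with it: a carbon-carbon bond forms, a hydrogen-nitrogen bond forms, a carbon-hydrogen bond breaks and a carbon-nitrogen bond breaks. The sorting looks at the changing bonds and at which of them share an atom, at nothing beyond in the molecules; the members hold up to 10 non-hydrogen atoms. The partner, ethene, is unsubstituted: C4 bears H4, a second hydrogen and a double bond to a methylene end. N3 and C9 are the two atoms of the formamidine that exchange partners, and C4 and H4 are the two of ethene. N3-C9 breaks, which parts the nitrogen bearing the hydroxymethyl group from the amidine carbon. H4-C4 breaks on the ethene side. H4 goes to the freed nitrogen, where N3-H4 forms, and C4 goes to the freed carbon, where C9-C4 forms. At the saddle point the reacting atoms C9, C4, H4 and N3 form a ring of four atoms. The products are aminomethanol `[NH2:3]CO`, with two hydrogens now on N3, and `[H]/N=[CH:9]\[CH:4]=C`, in which the new C9-C4 bond links the imine carbon to a vinyl group. Gas phase, electronic energies, barriers from the separated molecules; the geometries come from B3LYP-D3(BJ)/def2-SVP. +0.9 kcal/mol: by so much this step's barrier moves from M06-2X/def2-TZVP, 83.2 kcal/mol, to ωB97M-V/def2-TZVP, 84.1 kcal/mol. Eight of ten of the 130 steps of its class computed alike show a move between -0.9 kcal/mol and +0.5 kcal/mol, with a median of 0.0 kcal/mol: this step lies over the upper end of that span. In the median the class hardly moves, by 0.0 kcal/mol: what matters is the allowance; what carries over to a next step computed alike is the barrier at M06-2X/def2-TZVP plus the class's median, with an allowance of 0.9 kcal/mol, as an estimate of the barrier at ωB97M-V/def2-TZVP: of the steps counted, eight of ten or more bear that out. Taken as it is, this step's barrier at M06-2X/def2-TZVP misses the one at ωB97M-V/def2-TZVP by 0.9 kcal/mol; adding the median gives 83.2 kcal/mol and leaves 0.9 kcal/mol: within the allowance; the allowance is the longer of the span's two sides from the median, so a step beyond the end nearer the median can still lie within the allowance. This step is one of the 130 steps counted.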